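Frontier orbitals open the look at this step, `C[C:5]#[CH:1].C1CO[BH:9]O1>>C/[CH:5]=[CH:1]/[B:9]1OCCO1`, in which partner A is `[CH:1]#[C:5]C`, which bears C1 and C5, and partner B is `[BH:9]1OCCO1`, which bears H9 and B9. Partner A has the HOMO of partner A at -7.3 eV at B3LYP-D3(BJ)/def2-SVP and the LUMO of partner A at 1.3 eV at B3LYP-D3(BJ)/def2-SVP. Partner B has the HOMO of partner B at -7.8 eV at B3LYP-D3(BJ)/def2-SVP and the LUMO of partner B at 0.8 eV at B3LYP-D3(BJ)/def2-SVP.

Each partner can offer its filled orbital to the empty orbital of the other, and that makes two pairings to compare. Which of them has the narrower gap? The gap from the HOMO of partner B to the LUMO of partner A at B3LYP-D3(BJ)/def2-SVP, 9.0 eV, is larger than the gap from the HOMO of partner A to the LUMO of partner B at B3LYP-D3(BJ)/def2-SVP, 8.1 eV.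

As drawn, from left to right, this step is a hydroboration of an alkyne by a free monomeric borane, boron and hydrogen adding to one side over four centres.

What must change between the two sides of the drawing? Two bonds form, C1-B9 and C5-H9, and one breaks, B9-H9. The triple bond between C1 and C5 is a double bond in the product. A methyl group stands on C5, and C1 carries a hydrogen. Partner B is a five-membered ring of boron, two oxygens and two carbons. This leaves several things open. How close have the atoms come at the saddle point, how far has each bond travelled there, and do electrons pass from one partner to the other?

Start with the geometry. The optimised saddle point has C1-B9 at 1.74 Å and C5-H9 at 1.70 Å and B9-H9 at 1.27 Å at the transition state. For comparison, the end points of the path have B9-H9 at 1.20 Å at the reactant end of the path, C1-B9 at 1.55 Å at the product end of the path and C5-H9 at 1.10 Å.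

Lengths alone leave the progress of each bond open, and bond orders speak to that. Here, charges are IAO charges and bond orders are Wiberg bond orders in the IAO basis, at B3LYP-D3(BJ)/def2-SVP. C1-B9 stands at 55% of its change in bond order at the transition state, C5-H9 stands at 18% of its change in bond order and B9-H9 stands at 31% of its change in bond order. Do the three bonds keep pace with one another? At the transition state, C5-H9 is less advanced than C1-B9, and at the transition state, C1-B9 is further along than B9-H9.

Where between reactants and product does this structure lie? On average the three forming and breaking bonds stand at 34% of their change in bond order at the transition state, and the saddle point is early. Does the path pass through an intermediate on the way? The path has a single stage.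

Which partner supplies electrons on the way to this point? Partner A has given up 0.24 e of charge at the transition state, and partner B has taken up 0.24 e of charge at the transition state.

Now the energy, and with it the height of the climb. Throughout, unless something else is named, barriers are counted from the separated molecules and given in electronic energy, in the gas phase, at M06-2X/def2-TZVP//B3LYP-D3(BJ)/def2-SVP. The calculation arrives at a 34.5 kcal/mol barrier above the separated molecules, in electronic energy at M06-2X/def2-TZVP//B3LYP-D3(BJ)/def2-SVP in the gas phase.

What does it cost to bend each partner into its shape at the saddle point? The electronic distortion energy of partner A at B3LYP-D3(BJ)/def2-SVP in the gas phase, 9.8 kcal/mol, is smaller than that of partner B, 28.8 kcal/mol. Once the attraction between the bent partners enters, the account closes: the 9.8 kcal/mol of electronic energy to distort partner A, the 28.8 kcal/mol of electronic energy to distort partner B and the electronic interaction energy of -6.9 kcal/mol between them add up to the barrier of 31.7 kcal/mol in electronic energy above the separated molecules at B3LYP-D3(BJ)/def2-SVP in the gas phase.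

Where does the step end? Beyond the saddle point lies the product, with a reaction energy that comes to -46.3 kcal/mol between the separate, relaxed molecules of the two sides, in electronic energy at M06-2X/def2-TZVP//B3LYP-D3(BJ)/def2-SVP in the gas phase.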